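What can I read off the structures of this step, and what can I say about its barrier?

Look first at which groups sit on or next to the reacting atoms in the drawing: `CCOC(=O)[C:4]1=[CH:7][CH2:1][N:8]=[N:3][C@H:5]1C>>CCOC(=O)/[C:4]([CH:7]=[CH2:1])=[CH:5]\C.[N:8]#[N:3]`. The step drawn here, read from left to right, is a retro-Diels-Alder loss of dinitrogen from a 3,6-dihydropyridazine to a diene. In the reactant, C5 carries a methyl group and one hydrogen, and it is a stereocentre as drawn. C1 is a methylene carbon with two hydrogens. Each of these two carbons is bonded to one ring nitrogen, C5 to N3 and C1 to N8, and N3 and N8 share a double bond. The ethyl ester group stands on C4, the ring carbon next to C5. C4 is double-bonded to C7, which carries one hydrogen and is bonded to C1. The ring has six atoms. Two bonds break: C5-N3 and C1-N8. N3-N8 rises to a triple bond, and the two nitrogens leave as dinitrogen. C7-C4 drops to a single bond. C1-C7 rises to a double bond, and C4-C5 rises to a double bond. In the diene, C5 is no longer a stereocentre, and the methyl group and the ester group stand on the same side of C4-C5, as drawn.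

The structures are the gas-phase ones throughout, and a solvent model is laid on them in single-point calculations; the level is B3LYP-D3(BJ)/def2-SVP throughout, and the kind of energy is electronic; a barrier is counted from the reactant at its lowest located minimum. From a conductor-like polarizable continuum model of acetonitrile to the SMD (solvation model based on density) continuum model of acetonitrile this step's barrier goes from 11.7 kcal/mol to 12.3 kcal/mol; the shift with the change of model is +0.6 kcal/mol. Across the 345 steps counted in this class, the median shift of the barrier is +0.7 kcal/mol; eight of ten lie between +0.5 kcal/mol and +0.9 kcal/mol; this step, itself counted, lies within that span. For a further step that belongs to this class, to get the barrier in the SMD model of acetonitrile, add 0.7 kcal/mol to the one in the conductor-like model of acetonitrile; the margin on that is 0.2 kcal/mol, the farthest that the span runs from its median; the margin speaks of the shift alone and leaves open whether either model is right. For the step at hand, 11.7 kcal/mol plus 0.7 kcal/mol gives 12.4 kcal/mol, beside 12.3 kcal/mol computed in the SMD model of acetonitrile, and that leaves 0.1 kcal/mol, inside the margin; without the 0.7 kcal/mol of the rule the gap is 0.6 kcal/mol.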